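Trace the step `CC[N+:4](=[CH2:5])[O-:3].CCN=[C:1]=[S:8]>>CC/N=[C:1]1/[CH2:5][N:4](CC)[O:3][S:8]1` from its structures: which bonds change, how far has each come at the transition state, how high is the barrier and where does the step end?

Two bonds form, C5-C1 and O3-S8. C5-N4 drops to a single bond, and C1-S8 drops to a single bond. The step drawn here, read from left to right, is a 1,3-dipolar cycloaddition of a nitrone to an isothiocyanate. This way round at the carbon-sulfur double bond is one of several ways in which these two partners could add: at either double bond of the isothiocyanate group, and either way round at each; calculation alone does not settle which way such partners take in an experiment. Partner A is `[CH2:5]=[N+:4]([O-:3])CC`, which bears O3, N4 and C5, and partner B is `CCN=[C:1]=[S:8]`, which bears C1 and S8.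

In partner A an ethyl group sits on N4, which carries the formal positive charge; O3 carries the formal negative charge, and C5 is a methylene end. In partner B, C1 stands between S8 and a nitrogen that bears an ethyl group, and that carbon-nitrogen double bond remains in the product. Each end of the chain O3, N4, C5 takes one new bond, and these land on the neighbouring atoms C1 and S8, so a ring closes. The product, `CC/N=C1/CN(CC)OS1`, holds a five-membered ring.

Does the path pass through an intermediate on its way to that ring? The path runs in one stage. The optimised saddle point has lengths of 1.97 Å for C5-C1 and 2.71 Å for O3-S8 at the transition state. In the product these bonds appear as C5-C1 measuring 1.54 Å at the product end of the path and O3-S8 measuring 1.82 Å.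

Charges are IAO charges and bond orders are Wiberg bond orders in the IAO basis, at B3LYP-D3(BJ)/def2-SVP. Which of the two new bonds has come further at the saddle point? The bond order of C5-C1 at the transition state, 0.47, is larger than that of O3-S8, 0.20. C5-C1 has covered 49% of the way to its product bond order at the transition state, while O3-S8 has covered 25% of the way to its product bond order. Along the path O3-S8 lags behind C5-C1, with a synchronicity of 0.67 at the transition state. And the two drawn double bonds? The saddle point has a bond order of 1.29 for C5-N4 at the transition state and a bond order of 1.55 for C1-S8. Where does this point lie between the two ends? The two forming bonds have made 37% of their change in bond order on average, and this is an early transition state.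

How high is it? The setting, unless another is named: electronic energy, ωB97M-V/def2-TZVP//B3LYP-D3(BJ)/def2-SVP, the gas phase, with a barrier measured from the complex of the two partners. The calculation gives a 23.2 kcal/mol barrier at ωB97M-V/def2-TZVP//B3LYP-D3(BJ)/def2-SVP in the gas phase, in electronic energy, above the complex of the two partners.

Which partner gives electrons on the way up? Partner A has given up 0.26 e of charge at the transition state, and partner B has taken up 0.26 e of charge at the transition state. Within partner A, O3 carries -0.50 e on O3 at the reactant end of the path and then -0.35 e on O3 at the transition state. And the frontier orbitals of the separate partners? The gap from the HOMO of partner A to the LUMO of partner B at B3LYP-D3(BJ)/def2-SVP, 6.1 eV, is larger than the gap from the HOMO of partner B to the LUMO of partner A at B3LYP-D3(BJ)/def2-SVP, 5.8 eV.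

What does it cost to bend each partner into shape? The electronic distortion energy of partner B at B3LYP-D3(BJ)/def2-SVP in the gas phase, 23.1 kcal/mol, is larger than that of partner A, 8.8 kcal/mol. Against that cost stands an electronic interaction energy of -17.0 kcal/mol between the two distorted partners at the transition state at B3LYP-D3(BJ)/def2-SVP in the gas phase.

Where does the step end? The path closes with a reaction energy of 1.4 kcal/mol at ωB97M-V/def2-TZVP//B3LYP-D3(BJ)/def2-SVP in the gas phase, in electronic energy, between the minima at the two ends of the path.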